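`C=C[C:1]#[N+:2][O-:8].COC(=O)[C:5]1=[CH:7]CCC1=O>>C=C[C:1]1=[N:2][O:8][C@@:5]2(C(=O)OC)C(=O)CC[C@@H:7]12`

`C=C[C:1]#[N+:2][O-:8].O=C1CC[CH:7]=[C:5]1Br>>C=C[C:1]1=[N:2][O:8][C@:5]2(Br)C(=O)CC[C@H:7]12`

The two reactions shown share their class: either one, taken from left to right as drawn, is a 1,3-dipolar cycloaddition of a nitrile oxide to an alkene.

The single change between the two structures is the group on C5: the methoxycarbonyl member has a methoxycarbonyl group there, joined through its carbonyl carbon, and the bromo member has a bromine atom. On the left-hand side of each reaction stand two separate molecules. One is the same nitrile oxide in both members, with a vinyl group on C1, a triple bond C1-N2, a formal plus charge on N2 and a formal minus charge on O8. The other is a cyclopentenone whose ring double bond joins C7, which carries a hydrogen, to C5, the neighbour of the ketone carbon. On the right-hand side stands one molecule, with a new ring of five atoms, C1, N2, O8, C5 and C7, fused to the cyclopentanone ring along C7-C5.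

Two bonds form in both members: C1-C7 and O8-C5. No pair of atoms bonded on the left-hand side is left unbonded on the right-hand side. C1-N2 is triple on the left and double on the right. C7-C5 drops to a single bond. The formal charges on N2 and O8 are gone.

The changed group stands directly on C5, an atom whose bonds change. On the left-hand side that is a carbon of the double bond; on the right-hand side it is a ring-fusion carbon that also holds O8.

What is compared throughout is the electronic reaction energy in the gas phase; two reaction energies within 1.0 kcal/mol of each other are too close to call; otherwise the more negative one is named as the lower; a reaction energy is, for both members, the difference between the separate, relaxed molecules of the two sides, left-hand side subtracted from right-hand side; the four numbers rest on the structures optimised at B3LYP-D3(BJ)/def2-SVP.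

Taken at B3LYP/def2-SVP, the reaction energy is -27.6 kcal/mol in the methoxycarbonyl member's case and -29.3 kcal/mol in the bromo member's; the bromo member's reaction energy is the lower of the two, by 1.7 kcal/mol.

At B3LYP-D3(BJ)/def2-SVP, -36.2 kcal/mol is computed as the reaction energy of the methoxycarbonyl member, -37.8 kcal/mol as that of the bromo member; the two differ by 1.6 kcal/mol, with the bromo member the lower.

The difference, the bromo member's reaction energy less the methoxycarbonyl member's, is itself a reaction energy: that of a formal exchange, the bromo member's reaction run forwards and the methoxycarbonyl member's run backwards.

As the level changes, the methoxycarbonyl member's reaction energy shifts by -8.6 kcal/mol, the bromo member's by -8.5 kcal/mol; the difference between the two changes by 0.1 kcal/mol, from -1.7 kcal/mol to -1.6 kcal/mol.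

Within the class (865 counted pairs from 961 reactions), the median shift of a reaction energy is 7.4 kcal/mol in size, the median change of a difference 0.6 kcal/mol; eight in ten differences change by 1.3 kcal/mol or less; for the 597 pairs that can be ranked at B3LYP/def2-SVP, the ranking at B3LYP-D3(BJ)/def2-SVP is the same in 528, reversed in 8 and too close to call in 61; this pair is part of that count.

For a pair of the class that was not counted, the difference at B3LYP/def2-SVP is kept as the estimate at B3LYP-D3(BJ)/def2-SVP, with 1.3 kcal/mol either way covering eight cases out of ten; of the 597 ranked pairs the ranking survives in 528; single reaction energies are shifted at least twice as much, 7.4 kcal/mol against 0.6 kcal/mol in the median; what is measured is the change of level, not the error of either level.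

Held against that rule, this pair's difference changes by 0.1 kcal/mol, within the rule's 1.3 kcal/mol; the ranking is the same both times: the bromo member lies lower at B3LYP/def2-SVP and at B3LYP-D3(BJ)/def2-SVP.

How often such an estimate holds was counted on some computed cases of the class; for further cases it may hold less often.

With the geometries unchanged, a better level, ωB97M-V/def2-TZVP, gives reaction energies of -43.9 kcal/mol for the methoxycarbonyl member and -44.9 kcal/mol for the bromo member.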